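Before trusting any single figure for a barrier, look at what is drawn: `COC(=O)[N-:5]/[N+:9](C)=[N:3]/C.C[C:4]#[C:6]CC#N>>COC(=O)[N:5]1[N:9](C)[N:3](C)[C:6](CC#N)=[C:4]1C`. N5 carries the negative formal charge and a methoxycarbonyl group. N9, its neighbour, carries the positive formal charge and a methyl group, and N3, at the other end of the chain, carries a methyl group as well. In the alkyne, C4 bears a methyl group and C6 a methylene that leads on to the cyano group. Two bonds form, N3-C6 and N5-C4, while N3-N9 drops to a single bond and C4-C6 drops from a triple to a double bond. The product as drawn holds a five-membered ring.

As drawn, from left to right, this step is a 1,3-dipolar cycloaddition of an azimine to an alkyne.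

What is open here? How high is this step, and does "the barrier" mean one number or several? Which kind of energy is being quoted, and from which zero? Those answers lie beyond the structures, and the first thing to fix is the convention: energies are given in electronic energy at ωB97M-V/def2-TZVP//B3LYP-D3(BJ)/def2-SVP in the gas phase, unless something else is named, and a barrier is counted from the separated molecules. On that footing the step has a barrier in electronic energy above the separated molecules at ωB97M-V/def2-TZVP//B3LYP-D3(BJ)/def2-SVP in the gas phase that comes to 13.8 kcal/mol.

Is that figure the whole of it? The next thing to ask about is the zero-point energy. Going from electronic energy to electronic energy with zero-point energy at B3LYP-D3(BJ)/def2-SVP in the gas phase raises the barrier, counted from the separated molecules, by 1.4 kcal/mol. With that term included, the step has a barrier in electronic energy with zero-point energy above the separated molecules at ωB97M-V/def2-TZVP//B3LYP-D3(BJ)/def2-SVP in the gas phase that comes to 15.2 kcal/mol.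

What about enthalpy? Going from electronic energy to enthalpy at B3LYP-D3(BJ)/def2-SVP in the gas phase moves the barrier, counted from the separated molecules, by 0.7 kcal/mol, which counts as about the same. The calculation places here a barrier in enthalpy above the separated molecules at ωB97M-V/def2-TZVP//B3LYP-D3(BJ)/def2-SVP in the gas phase that comes to 14.5 kcal/mol.

A careful reader has to ask for the free energy as well. Going from electronic energy to free energy (harmonic, 1 atm) at B3LYP-D3(BJ)/def2-SVP in the gas phase raises the barrier, counted from the separated molecules, by 15.7 kcal/mol. The step then carries a barrier in free energy (harmonic, 1 atm) above the separated molecules at ωB97M-V/def2-TZVP//B3LYP-D3(BJ)/def2-SVP in the gas phase that comes to 29.5 kcal/mol.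

How much of that hangs on the treatment of the low modes? With low modes after Grimme, the step carries a barrier in free energy (low modes after Grimme, 1 atm) above the separated molecules at ωB97M-V/def2-TZVP//B3LYP-D3(BJ)/def2-SVP in the gas phase that comes to 29.7 kcal/mol.

One choice is still open, the reference for the free energy. A standard state is the reference concentration at which each species is taken to stand when a free energy is quoted, and for dissolved species that reference is a fixed molarity, where a gas is referred to a fixed pressure. With the molar reference, the harmonic treatment gives a barrier in free energy (harmonic, 1 M) above the separated molecules at ωB97M-V/def2-TZVP//B3LYP-D3(BJ)/def2-SVP in the gas phase that comes to 27.6 kcal/mol. The treatment after Grimme gives a barrier in free energy (low modes after Grimme, 1 M) above the separated molecules at ωB97M-V/def2-TZVP//B3LYP-D3(BJ)/def2-SVP in the gas phase that comes to 27.9 kcal/mol.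

Where does the step lead? The path ends with a -44.1 kcal/mol reaction energy in electronic energy between the minima at the two ends of the path at ωB97M-V/def2-TZVP//B3LYP-D3(BJ)/def2-SVP in the gas phase. The path also shows a -43.2 kcal/mol reaction energy in electronic energy between the minima at the two ends of the path at B3LYP-D3(BJ)/def2-SVP in the gas phase.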